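Student: How far along its path does the saddle point of this step lie, and where does that stand among steps of its kind?

Tutor: Let us begin with what the drawing gives us, the groups on and beside the atoms that react. The whole reaction is `CCC/[C:7](C)=[S+:8]/[O-:9].C[C:2]#[C:5]Br>>CCC[C@:7]1(C)[S:8][O:9][C:5](Br)=[C:2]1C`. On the left stands `CCC/[C:7](C)=[S+:8]/[O-:9]`. Its carbon C7 carries two groups, a methyl group and a straight propyl group, and a double bond joins it to S8. S8 bears a formal positive charge and is bonded to O9, which bears a formal negative charge. The three reacting atoms of this molecule make a chain, C7, S8, O9, and the alkyl groups sit at its carbon end alone. The other molecule is `C[C:2]#[C:5]Br`. A triple bond joins C2 and C5. C2 carries a methyl group, and C5 carries a bromine atom.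

The step drawn here, read from left to right, is a 1,3-dipolar cycloaddition of a sulfine (a thiocarbonyl oxide) to an alkyne.

Now follow the atoms from left to right. Two bonds form. C7-C2 forms between the carbon with the propyl and methyl groups and the alkyne carbon with the methyl group. O9-C5 forms between the oxygen and the alkyne carbon with the bromine atom. C7-S8 drops to a single bond, and C2-C5 drops to a double bond. S8-O9 is drawn as a single bond on both sides, and the formal charges on S8 and O9 are gone in the drawn product.

That product is `CCC[C@:7]1(C)[S:8][O:9][C:5](Br)=[C:2]1C`. Read around it: C7, S8, O9, C5, C2 and back to C7, a ring of five atoms. C7 keeps its propyl and methyl groups and is now bonded to S8 and C2 as well, which gives it four different neighbours, and the drawing shows a defined configuration there. C5 keeps its bromine atom and C2 keeps its methyl group. The methyl group on C2 therefore stands next to C7, and the bromine atom stands on the carbon bonded to O9.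

At the saddle point the reacting atoms C7, S8, O9, C5 and C2 form a ring of five atoms. The bonds to watch on the path from there to both ends are the two forming ones, C7-C2 and O9-C5.

How far a bond has come means the share that it has made of its change in Wiberg bond order between the path's two ends; energies are electronic, at B3LYP-D3(BJ)/def2-SVP, in the gas phase, counted from the complex of the two partners. 22.6 kcal/mol up to the saddle point, -54.9 kcal/mol from end to end of the path. The saddle point has C7-C2 at 2.34 Å (bond order 0.29) and O9-C5 at 2.10 Å (bond order 0.31). At the saddle point the two forming bonds have come 29% of their way on the mean; its class, 405 steps computed alike, has a median of 30%, with eight of ten from 28% to 31%: this step lies at the lower edge of that span, within a point of its end. These steps split at their median reaction energy, -57.5 kcal/mol: the more downhill half has its saddle points at a median of 29%, the other half at 30%: within a point of each other: in this class the two halves do not part; this step is of the less downhill half. Beside two other classes computed alike, from the most downhill on, each with its median reaction energy and the median of how far the bonds have come at its saddle points: this step's own class, 405 steps: -57.5 kcal/mol, 30%; 45 steps of the kind a 1,3-dipolar cycloaddition of an azimine to an alkene: -26.9 kcal/mol, 39%; 74 steps of the kind a loss of dinitrogen from a 2,5-disubstituted tetrazole to a nitrile imine: +20.4 kcal/mol, 68%. Within 2 points of the median of this step's class: there lie eight of ten or more of its steps, and so much a next step of the class has to allow for. The def2-SVP basis is too small for the bonds of oxidised sulfur. With the geometries unchanged, a better level, ωB97M-V/def2-TZVP, gives this step a barrier of 30.3 kcal/mol and a reaction energy of -46.8 kcal/mol. At ωB97M-V/def2-TZVP the median reaction energy for this step's class would be about -50 kcal/mol in place of -57.5 kcal/mol.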